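Two bonds have to be made and two broken in `[BH3-:1][NH3+:6].CC(C)(C)OC[CH:7]=[O:9]>>[BH2:1][NH2:6].CC(C)(C)OC[CH2:7][OH:9]`: H6-O9 and H1-C7 form, and H6-N6 and B1-H1 break. The step drawn here, read from left to right, is a transfer of two hydrogens from an amine borane to a carbonyl group. In `[BH3-:1][NH3+:6]`, B1 and N6 are joined by a single bond and carry opposite formal charges, negative on B1 and positive on N6. Each of these two atoms holds three hydrogens; H1 is one of those on B1, and H6 is one of those on N6. The second reactant, `CC(C)(C)OC[CH:7]=[O:9]`, is an aldehyde: C7 is double-bonded to O9, holds one hydrogen and is joined to a methylene carbon, which leads through an ether oxygen to a tert-butyl group. The methylene carbon and the ether group stay as drawn on both sides of the reaction. On the product side stand `[BH2:1][NH2:6]`, which no longer holds H6 and H1 and carries no formal charges, and the alcohol `CC(C)(C)OC[CH2:7][OH:9]`, in which the former H1 sits on C7 and the former H6 on O9. In that alcohol, C7-O9 drops to a single bond. Of the two atoms of the carbonyl group, C7 receives H1 and O9 receives H6, so the two hydrogens end on neighbouring atoms. B1 and N6, neighbours as well, give up one hydrogen each, so the bonds to H6 and H1 are the ones that move among these four heavy atoms.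

The bond orders are of Wiberg's kind, in the IAO basis and the charges are IAO charges. Several questions stay open. How high is the barrier? Where on the path does the transition state lie? Does the path run in one stage or in several? How far has each of the four bonds come at the transition state, and where on the path does each reach the midpoint of its change?

The level is B3LYP-D3(BJ)/def2-SVP in the gas phase and the energies are given in electronic energy, unless something else is named; a barrier is counted from the complex of the two partners. The four distances to watch link H6 to N6 and O9, and H1 to B1 and C7. In the calculation, at 2% of the stretch of the path in which the bonds change the electronic energy at B3LYP-D3(BJ)/def2-SVP in the gas phase is 6.6 kcal/mol above the complex of the two partners, with H6-O9 at 1.70 Å (bond order 0.10), H1-C7 at 2.00 Å (0.07), H6-N6 at 1.04 Å (0.80), B1-H1 at 1.23 Å (0.89).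

The next place to look is the top of the energy profile. The transition state comes at 41% of the stretch of the path in which the bonds change, and judged by how far the bond changes have come, the transition state is early. The climb to it is an 11.1 kcal/mol barrier in electronic energy above the complex of the two partners at B3LYP-D3(BJ)/def2-SVP in the gas phase. Beside it stands a 14.3 kcal/mol barrier in electronic energy above the complex of the two partners at ωB97M-V/def2-TZVP//B3LYP-D3(BJ)/def2-SVP in the gas phase. The path runs in one stage.

How do the four bonds compare at this transition state? B1-H1 is further along than H6-O9 at the transition state, and B1-H1 is further along than H6-N6 at the transition state. H6-N6 and H6-O9 are about equally far along at the transition state, and at the transition state, B1-H1 and H1-C7 are about equally far along. And where along the stretch does each one pass the midpoint of its change? For H1, B1-H1 is half changed at 44% of the stretch of the path in which the bonds change, and H1-C7 is half changed at 45% of that stretch. For H6, H6-O9 is half changed at 48% of that stretch, and H6-N6 is half changed at 49% of that stretch.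

Further along the path, the same four bonds are the ones to look at, each hydrogen now between its old partner and its new one. At 50% of the stretch of the path in which the bonds change the electronic energy at B3LYP-D3(BJ)/def2-SVP in the gas phase is 7.5 kcal/mol above the complex of the two partners, with H6-O9 at 1.16 Å (bond order 0.50), H1-C7 at 1.26 Å (0.59), H6-N6 at 1.33 Å (0.39), B1-H1 at 1.46 Å (0.35). At 50% of that stretch the path is not yet at its end: the energy there lies 21.7 kcal/mol above the minimum at the product end of the path. The calculation gives a reaction energy in electronic energy between the minima at the two ends of the path at B3LYP-D3(BJ)/def2-SVP in the gas phase that comes to -14.2 kcal/mol.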